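Question: in `C[C:6]#[N+:1][O-:5].N#CC/[N:7]=[CH:9]/c1ccccc1>>C[C:6]1=[N:1][O:5][C@@H:9](c2ccccc2)[N:7]1CC#N`, which groups sit at the reacting atoms, and which bonds are new on the product side?

The step drawn here, read from left to right, is a 1,3-dipolar cycloaddition of a nitrile oxide to an imine.

The answer starts at the groups. A methyl group sits on C6, the carbon of the nitrile oxide, and a triple bond joins C6 to N1. N1 carries a formal positive charge and the terminal oxygen O5 a formal negative one. In the imine, N7 bears a cyanomethyl group and C9 bears a phenyl group and one hydrogen, and the drawing places the cyanomethyl and phenyl groups trans across the N7-C9 double bond.

The product side is one molecule. Two bonds are new: C6-N7 forms, and O5-C9 forms. No bond is lost outright. The N7-C9 double bond drops to a single bond, and C6-N1, a triple bond on the left, is drawn as a double bond on the right. The new bonds close a five-membered ring of C6, N1, O5, C9 and N7. The product is drawn neutral, with no formal charge on N1 or O5. N7 ends up bonded to three carbons: C6, C9 and the methylene carbon of the cyanomethyl group. C9 is a stereocentre in the product, bearing hydrogen, phenyl, O5 and N7, and it is drawn as one enantiomer.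

Throughout this class two molecules become one; each reaction energy is the difference between the separate, relaxed molecules of the two sides: what the product side has, less what the reactant side has; a single level serves throughout, B3LYP-D3(BJ)/def2-SVP in the gas phase, for geometries and harmonic frequencies too; each species counts as an ideal gas at 1 atm, 298.15 K. The correction of this step is +16.9 kcal/mol: its reaction energy is -36.5 kcal/mol in electronic energy and -19.6 kcal/mol in free energy. +14.3 kcal/mol is the entropy term by itself: two freely moving molecules have become one, which trades translation and rotation for vibration; beside the entropy term stands +2.6 kcal/mol of zero-point energy and thermal enthalpy. For the 22,021 computed steps of whatever class in which two molecules become one, the largest with 28 non-hydrogen atoms, the median of the corrections is +18.1 kcal/mol and four in five fall between +16.1 kcal/mol and +19.7 kcal/mol; a step of an unknown class can go by this: add 18.1 kcal/mol to its electronic reaction energy, give or take 2.0 kcal/mol. The margin is too narrow for some kinds of joining, though, whose correction is only about 15 kcal/mol. Within the class, over 74 counted steps, the correction has its median at +17.5 kcal/mol; +16.3 kcal/mol to +18.8 kcal/mol holds four of five; this step's own correction lies inside that range. On a further step of the class the estimate of the reaction energy in free energy is its electronic reaction energy plus 17.5 kcal/mol, give or take 1.3 kcal/mol, that range's farthest reach from its median; the two margins come from how far the corrections scatter; the error of the level itself is in neither. For this step the coarser estimate is -18.4 kcal/mol, the computed value -19.6 kcal/mol: 1.2 kcal/mol away, inside the coarser rule's margin of 2.0 kcal/mol. The class's rule on this step: -36.5 kcal/mol plus 17.5 kcal/mol gives -19.0 kcal/mol, 0.6 kcal/mol from the computed -19.6 kcal/mol, inside the class's margin of 1.3 kcal/mol; the nearer estimate is the class's.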